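How high is the barrier for this step, and what does the climb look like? Start with the drawing, a trifluoromethyl ketone meeting an iridium hydride: `Cc1nc(C[C:5](C(F)(F)F)=[O:2])oc1C.[IrH+:7]<-1<-2<-3<-45(<-[cH]6[cH-]1[cH]4[cH]3[cH]26)<-[NH2:6]CC[N:3]5S(=O)(=O)c1ccc(C)cc1>>Cc1nc(C[C@@H:5](C(F)(F)F)[OH:2])oc1C.[Ir+:7]<-1<-2<-3<-45(<-[cH]6[cH]4[cH]3[cH]1[cH-]62)[NH:6]CC[N:3]5S(=O)(c1ccc(cc1)C)=O`. On the organic partner, the ketone carbon C5 bears O2, a trifluoromethyl group and a methylene that leads to an oxazole ring carrying methyl groups. The drawing shows a transfer of two hydrogens, one from iridium and one from nitrogen, to a carbonyl group. By the drawing, C5-H7 and O2-H6 form while Ir7-H7 and N6-H6 break. The source of both geometries and energies is a neural network potential named OrbMol v2. Now look at the metal. In the starting complex Ir7 bears cyclopentadienyl and a tosylated ethylenediamine. The diamine chain runs from N6 through two methylene carbons to N3, and with Ir7 these atoms form a chelate ring. N3 carries the sulfonyl group, whose aryl ring bears a methyl group, while N6 carries H6 and a second hydrogen. H7 sits on Ir7. In the end drawing, C5 is a secondary alcohol carbon with its configuration drawn, and N6 is left with its other hydrogen. The whole is neutral, as the charges drawn on the metal and on its ring cancel. At the start and at the end the two molecules make up one complex. This is a single step of the cycle, from a complex taken as already formed. The drawing leaves some questions open. How far has each hydrogen travelled at the saddle point, and how straight is its path? How does the metal's hold on N6 and N3 change along the way? In the reactant form Ir7-H7 is 1.59 Å, at the transition state 1.91 Å, and N6-H6 is 1.02 Å in the reactant form and 1.07 Å in the transition structure. C5-H7 runs from 1.24 Å at the transition state to 1.10 Å in the product form, and O2-H6 is 0.98 Å in the product form. No length is given for O2-H6 at the saddle point, where the method is less sure. O2-C5 is 1.20 Å in the reactant form, 1.29 Å in the transition structure and 1.40 Å in the product form. The angle Ir7-H7-C5 measures 153° in the transition state, and the angle N6-H6-O2 measures 160° at the saddle point. Ir7-N6 is 2.14 Å in the reactant form, 2.11 Å in the transition state and 1.95 Å in the product form, and Ir7-N3 is 2.05 Å at the saddle, against 2.09 Å in the reactant form and 2.02 Å in the product form. That leaves the energies. OrbMol v2 approximates ωB97M-V/def2-TZVPD, and a small network trained at that level on similar steps corrected the electronic energies. Zero-point energy is left out of the electronic energies, and a hydrogen moves in this step. The scale is gas-phase electronic energy, from the starting minimum. This step carries an activation barrier of 12.3 kcal/mol. Just one starting conformer and arrangement of the partners was followed. The end lies 8.1 kcal/mol below the start, with 20.4 kcal/mol for the reverse step.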